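In the reactant `[H]/N=C(\N)[C:9](=O)[NH:2]/[CH:3]=[CH:4]/C` the carbonyl carbon C9 carries an amidine group on one side and the nitrogen N2 on the other. N2 keeps one hydrogen and is joined to the vinyl carbon C3, which is double-bonded to C4, and C4 bears a methyl group. In the product `[H]/N=C(\N)[C:9](=O)[CH:4](C)/[CH:3]=[N:2]/[H]` the same carbonyl carbon is attached to C4, and the hydrogen still sits on N2. Four bonds take part. C9-C4 forms. N2-C9 breaks. N2-C3 rises to a double bond. C3-C4 drops to a single bond. The acyl group thus moves from one end of the three-atom chain N2, C3, C4 to the other end, and at the transition state the reacting atoms N2, C3, C4 and C9 form a ring of four atoms.

From the structures alone, the forecaster reasoned that such a migration should be costly. It reasoned that the delocalisation of the amide and the conjugation of the enamide would both have to be given up. It also pictured the carbonyl carbon perched over the chain with two weak partial bonds. The amidine group was expected to ease the release of the acyl group from nitrogen, so the forecaster guessed a barrier at the cheaper end of its range. The forecaster thought that trading an amide for a ketone and an imine would cost energy, and it inferred that the transition state should be late. The forecaster argued that the acyl group would have to loosen from nitrogen to be able to swing over to carbon, so that N2-C9 should change before C9-C4. It expected one smooth stage through one transition state.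

Two conventions are needed for the walk along the path: energies are given in electronic energy at B3LYP-D3(BJ)/def2-SVP in the gas phase, unless something else is named, and a barrier is counted from the minimum at the reactant end of the path. Further, charges are IAO charges and bond orders are Wiberg bond orders in the IAO basis. The thing to look at in the opening part of the stretch is the distance from C9 to each of its two partners: 25% into the stretch of the path in which the bonds change, the electronic energy at B3LYP-D3(BJ)/def2-SVP in the gas phase stands at 48.4 kcal/mol above the minimum at the reactant end of the path; C9-C4 is 2.34 Å long (bond order 0.10), N2-C9 is 1.43 Å long (1.02). The top of the profile comes next, and the calculation finds a barrier of 66.7 kcal/mol in electronic energy above the minimum at the reactant end of the path at B3LYP-D3(BJ)/def2-SVP in the gas phase. A single-point energy on the same geometries yields a barrier of 64.0 kcal/mol in electronic energy above the minimum at the reactant end of the path at ωB97M-V/def2-TZVP//B3LYP-D3(BJ)/def2-SVP in the gas phase. For the height, the blind forecast of 47.0 kcal/mol for the barrier in electronic energy above the minimum at the reactant end of the path at B3LYP-D3(BJ)/def2-SVP in the gas phase lies 19.7 kcal/mol under the calculated value. As to where the summit lies, the transition state comes at 49% of the stretch of the path in which the bonds change, and the blind forecast that the transition state would be late does not hold: judged by how far the bond changes have come, the transition state is central.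

How do the two bonds at C9 share the stretch? In the calculation, C9-C4 reaches half of its change at 49% of the stretch of the path in which the bonds change, while N2-C9 reaches half of its change at 60% of that stretch. Concerning the sequence, the blind forecast that N2-C9 would change before C9-C4 along the path has the numbers leaning against it: they put C9-C4 ahead, though not by enough on every measure for a firm call. The forecast that the path would run in one stage holds: along the path the bonds change in one stage. What remains is the far end of the stretch, where the same two distances at C9 are read again: 100% into the stretch of the path in which the bonds change, the electronic energy at B3LYP-D3(BJ)/def2-SVP in the gas phase stands at 36.3 kcal/mol above the minimum at the reactant end of the path; C9-C4 is 1.55 Å long (bond order 0.92), N2-C9 is 2.25 Å long (0.08).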